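Problem. Take the rearrangement `C[C:5]([CH:4](N)[C:7](N)=O)=[CH2:9]>>C/[C:5](=[CH:4]\N)[CH2:9][C:7](N)=O`, in which the carboxamide group changes its place on a three-carbon chain. How high is the barrier, and is the transition state early, central or late? On the convention of the answer: energies are given in electronic energy at B3LYP-D3/TZVP in the gas phase, unless something else is named, and a barrier is counted from the reactant as the data set optimised it on its own. The RGD1 data set reports no path followed from this saddle point at a DFT level; it assigned the saddle point to this reaction with a trained classifier; the energies, at B3LYP-D3/TZVP, are the set's own, and the bond orders and charges are ours, at B3LYP-D3(BJ)/def2-SVP on the set's geometries. The data set lists this step in the opposite direction: the side told here as the reactant is the one that it lists as the product, and the barrier told here is counted from the data set's own energies of the saddle point and of that side.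

Solution. Read the reactant `C[C:5]([CH:4](N)[C:7](N)=O)=[CH2:9]`. C4 carries an amino group and the amide carbon C7, and it is bonded to C5. C5 bears a methyl group and is doubly bonded to the methylene carbon C9. Now read the product `C/[C:5](=[CH:4]\N)[CH2:9][C:7](N)=O`. The amide carbon C7 is attached to C9, C9 is a saturated methylene, and the double bond lies between C5 and C4, with the amino group on the alkene carbon.

Setting the two drawings side by side gives the list of changes. C7-C4 breaks. C9-C7 forms. C9-C5 drops to a single bond. C5-C4 rises to a double bond. No hydrogen changes its place. The whole amide group is handed from one terminus of the C4, C5, C9 unit to the other, so the reacting atoms C4, C5, C9 and C7 make up a ring of four atoms at the saddle point.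

What does that ring look like? Where does C7 stand between its old partner and its new one? The calculation gives 1.84 Å for C7-C4 and 1.89 Å for C9-C7 at the transition state.

How strongly is C7 held by each neighbour there? A word on terms: by bond order is meant the Wiberg bond order in the IAO basis, by charge the IAO charge, at B3LYP-D3(BJ)/def2-SVP on the data set's geometries. The saddle point shows a C7-C4 bond order of 0.53 at the transition state and a C9-C7 bond order of 0.54. What has become of the three-carbon unit underneath? The calculation finds a C9-C5 bond order of 1.23 and a C5-C4 bond order of 1.18.

How is the charge spread over the migrating carbon and the two carbons that it sits between? The calculation puts C7 with a charge of 0.42 e, C9 with a charge of -0.37 e and C4 with a charge of -0.08 e.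

How far has each of the two bonds to C7 changed, counted between reactant and product? In shares of the change: C7-C4 has made 42% of its change in bond order, and C9-C7 has made 56% of its change in bond order. For the pair as one figure, on average the two forming and breaking bonds stand at 49% of their change in bond order. What kind of transition state is this, then? By the calculation's own classification, the transition state is central.

What does it cost to hold a carbon group across a ring of four atoms like this? The calculation gives a barrier of 79.3 kcal/mol in electronic energy at B3LYP-D3/TZVP in the gas phase (above the reactant as the data set optimised it on its own).

How do the two sides compare in energy? The calculation gives a reaction energy in electronic energy at B3LYP-D3/TZVP in the gas phase (between the molecules of the two sides, each as the data set optimised it on its own) that comes to -5.1 kcal/mol. For the way back the calculation gives a reverse barrier of 84.5 kcal/mol in electronic energy at B3LYP-D3/TZVP in the gas phase (above the product as the data set optimised it on its own).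

The answer: a barrier of 79.3 kcal/mol in electronic energy at B3LYP-D3/TZVP in the gas phase (above the reactant as the data set optimised it on its own); a central transition state.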